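Look at the groups around the reacting atoms in the reaction as drawn: `C1CC([N+:5]([CH-:3][CH:9]=[CH2:7])=[CH2:6])C1>>C1CC([N:5]2[CH:3]=[CH:9][CH2:7][CH2:6]2)C1`. As drawn, from left to right, this step is a 1,5-electrocyclisation of a C-vinyl azomethine ylide.

What do you see on the left? Start at the nitrogen, N5, which carries the formal positive charge. It bears three groups: a cyclobutyl ring, a methylene end at C6 joined to it by a double bond, and C3 joined to it by a single bond. C3 carries the formal negative charge and one hydrogen. Next to C3 stands the vinyl group, with C9 bearing one hydrogen and C7 as its terminal methylene. So you can read a chain of five atoms, C6, N5, C3, C9 and C7, with a methylene group at each end and no substituent on any of its carbons. The cyclobutyl ring sits on N5 and is drawn the same on both sides.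

Which bonds change? The two ends of the chain meet: C6-C7 forms, and it is the one new bond. Does anything break? No bond breaks as drawn. Three bonds change their order. N5-C6 drops to a single bond. C9-C7 drops to a single bond. C3-C9 rises to a double bond.

What stands on the right? A new five-membered ring of one nitrogen and four carbons, with its one double bond between C3 and C9, methylene groups at C6 and C7, and a neutral N5.

Barriers from the reactant at its lowest located minimum, in electronic energy, in the gas phase, on geometries optimised at B3LYP-D3(BJ)/def2-SVP. This step's barrier is 10.5 kcal/mol at B3LYP-D3(BJ)/def2-SVP and 9.2 kcal/mol at ωB97M-V/def2-TZVP: it moves by -1.3 kcal/mol. Its class, 93 steps computed alike, has a median of -1.6 kcal/mol for that change, with eight of ten from -1.9 kcal/mol to -0.6 kcal/mol: this step lies inside that span. Add the class's median to a barrier at B3LYP-D3(BJ)/def2-SVP: in eight of ten or more of these steps the sum lay within 1.0 kcal/mol of the barrier at ωB97M-V/def2-TZVP; on a next step of the class allow for as much. For this step the sum is 8.9 kcal/mol and the barrier at ωB97M-V/def2-TZVP 9.2 kcal/mol: 0.3 kcal/mol apart, within the allowance; without the median added the miss is 1.3 kcal/mol; this step is one of the 93 steps counted.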